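The question: how high is the barrier of the step `C[C:8]#[N+:7][N-:3]/[C:4](C)=[N:6]/C1CC1>>C[c:8]1[n:7][n:3][c:4](C)[n:6]1C1CC1` at each level of theory available for it, and what reaction energy stands beside each barrier?

On the left, C8 carries a methyl group and is triply bonded to N7. N7 bears the formal positive charge and N3, its neighbour, the formal negative charge. N3 is bonded to C4, which carries another methyl group and is doubly bonded to N6, and N6 carries the cyclopropyl group. The reacting ends are therefore C8 and N6, each with one substituent of its own. The new bond drawn is C8-N6, so the open chain C8, N7, N3, C4, N6 closes. The product is a five-membered ring with the cyclopropyl group on a ring nitrogen and a methyl group on each of the two ring carbons. Drawn with localised bonds, the product shows that N3-C4 rises to a double bond. In that same drawing, C4-N6 drops to a single bond and C8-N7 drops from a triple to a double bond.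

The step drawn here, read from left to right, is a ring closure of an N-imidoyl nitrile imine to a 4H-1,2,4-triazole.

The saddle point and the minima on both sides were optimised at B3LYP-D3(BJ)/def2-SVP in gas phase, and every other level here is a single point on those geometries. Two questions are open. What separates the open chain from the ring at the level of the geometries? By how much, and which way, does the barrier shift at each other level?

What follows is electronic energy at B3LYP-D3(BJ)/def2-SVP in the gas phase wherever nothing else is named, with each barrier counted from the reactant at its lowest located minimum. For the geometry's own level, the calculation finds a barrier in electronic energy above the reactant at its lowest located minimum at B3LYP-D3(BJ)/def2-SVP in the gas phase that comes to 5.3 kcal/mol. Beside it stands a reaction energy in electronic energy between the separate, relaxed molecules of the two sides at B3LYP-D3(BJ)/def2-SVP in the gas phase that comes to -54.8 kcal/mol.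

Next in line is the level whose name is closest to the geometry's own. Its single point yields a barrier in electronic energy above the reactant at its lowest located minimum at B3LYP/def2-SVP//B3LYP-D3(BJ)/def2-SVP in the gas phase that comes to 6.9 kcal/mol. Set against the starting value, going from B3LYP-D3(BJ)/def2-SVP to B3LYP/def2-SVP//B3LYP-D3(BJ)/def2-SVP, in electronic energy in the gas phase, raises the barrier, counted from the reactant at its lowest located minimum, by 1.6 kcal/mol. For the two ends of the step, the computed result is a reaction energy in electronic energy between the separate, relaxed molecules of the two sides at B3LYP/def2-SVP//B3LYP-D3(BJ)/def2-SVP in the gas phase that comes to -51.5 kcal/mol.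

The remaining level carries another name and another basis set. On the same saddle point, its single point comes out as a barrier in electronic energy above the reactant at its lowest located minimum at M06-2X/6-311+G(d,p)//B3LYP-D3(BJ)/def2-SVP in the gas phase that comes to 5.9 kcal/mol. Against the geometry's own level, going from B3LYP-D3(BJ)/def2-SVP to M06-2X/6-311+G(d,p)//B3LYP-D3(BJ)/def2-SVP, in electronic energy in the gas phase, moves the barrier, counted from the reactant at its lowest located minimum, by 0.6 kcal/mol, which counts as about the same. The two ends of the step are then separated by a reaction energy in electronic energy between the separate, relaxed molecules of the two sides at M06-2X/6-311+G(d,p)//B3LYP-D3(BJ)/def2-SVP in the gas phase that comes to -59.9 kcal/mol.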